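How long are the two carbon-sulfur bonds at the saddle point of this step?

I start from the drawing: `C[C:1]1(C)[C:3](C=O)=[CH:4][CH2:9][S:7]1(=O)=O>>C[C:1](C)=[C:3](C=O)[CH:4]=[CH2:9].O=[S:7]=O`. As drawn, from left to right, this step is a cheletropic loss of sulfur dioxide from a 3-sulfolene to a diene.

I read the structure now. The ring has five atoms. Going round it, I meet C1, C3, C4, C9 and S7. C1 holds two methyl groups. C3 holds the aldehyde group. C9 is a methylene end with two hydrogens. S7 holds two oxygens. The two ends attached to sulfur are plainly different, and I note that.

Now the bookkeeping. C1-S7 breaks. C9-S7 breaks. C1-C3 rises to a double bond. C4-C9 rises to a double bond. C3-C4 drops to a single bond. I commit to that list.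

What do the two bonds to sulfur measure at the start? The calculation begins with a C1-S7 distance of 1.89 Å at the reactant end of the path and a C9-S7 distance of 1.84 Å.

I move to the saddle point and answer my opening question. C1-S7 at the transition state, 2.37 Å, and C9-S7, 2.38 Å, are about the same.

How far has each bond to sulfur come? I need the terms for that: the bond orders are of Wiberg's kind, in the IAO basis and the charges are IAO charges, at B3LYP-D3(BJ)/def2-SVP. C1-S7 has made 59% of its change in bond order at the transition state, and C9-S7 has made 60% of its change in bond order. The computed structure also carries a synchronicity of 0.99 at the transition state.

What about the carbon chain that stays behind? The saddle point has C1-C3 with a bond order of 1.26 at the transition state, C4-C9 with a bond order of 1.43 and C3-C4 with a bond order of 1.42.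

And what of the charge on sulfur, the atom that leaves? The reactant end has a charge of 1.87 e on S7 at the reactant end of the path, and the saddle point has a charge of 1.48 e on S7 at the transition state.

Where does this structure lie between the two ends? The transition state is central. What does the whole path look like? In the calculation, along the path the bonds change in one stage.

That leaves the energy, so I fix the terms: here the level is ωB97M-V/def2-TZVP//B3LYP-D3(BJ)/def2-SVP in the gas phase, energies are told in electronic energy and a barrier is measured from the reactant at its lowest located minimum, save where something else is named.

How high is the climb? The calculation gives a barrier of 36.6 kcal/mol at ωB97M-V/def2-TZVP//B3LYP-D3(BJ)/def2-SVP in the gas phase, in electronic energy, above the reactant at its lowest located minimum.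

Where does the step end, once the diene and sulfur dioxide have parted? It closes with a reaction energy of 21.3 kcal/mol at ωB97M-V/def2-TZVP//B3LYP-D3(BJ)/def2-SVP in the gas phase, in electronic energy, between the separate, relaxed molecules of the two sides.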